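What sits at the reacting atoms? You can read it off the drawing: `CC(C)C(C)(C)[C:5]#[CH:6].C[S:4][OH:9]>>CC(C)C(C)(C)/[CH:5]=[CH:6]/[S@@:4](C)=[O:9]`. The step drawn here, read from left to right, is a syn addition of a sulfenic acid to an alkyne over five centres, giving the vinyl sulfoxide. On the left you have two molecules. The first is a terminal alkyne, with C5 and C6 as the carbons of its triple bond. C5 carries a quaternary carbon at the head of a branched saturated chain, and C6 carries one hydrogen of its own. The second molecule is methanesulfenic acid, in which S4 bears a methyl group and O9, and O9 bears H9. On the right you have one molecule, the vinyl sulfoxide. Which bonds are new? C5-H9 forms, and this puts the acid's hydrogen on the carbon with the branched chain. C6-S4 forms, and this puts sulfur on the terminal carbon. Which bond is gone? O9-H9 breaks. What do the remaining drawn bonds show? C5-C6 is drawn triple on the left and double on the right, and the sulfur-oxygen bond is drawn single on the left and double on the right. What does the drawing say about the product's geometry? Sulfur is a stereocentre drawn with one definite configuration, and the branched chain and sulfur stand trans across the carbon-carbon double bond. Everything here is at B3LYP-D3(BJ)/def2-SVP in the gas phase, the geometries and harmonic frequencies too; both reaction energies are differences between the separate, relaxed molecules of the two sides, product side less reactant side; in this class two molecules become one; each species counts as an ideal gas at 1 atm, 298.15 K. In electronic energy the reaction energy is -25.3 kcal/mol, in free energy -10.3 kcal/mol: this step's correction comes to +15.0 kcal/mol. Two molecules end as one, so free motion has turned into vibration: the entropy term alone comes to +12.9 kcal/mol; zero-point energy and thermal enthalpy make up the other +2.1 kcal/mol of the correction. Taking every class together, over 22,021 computed steps in which two molecules become one, none larger than 28 non-hydrogen atoms, the median of the corrections is +18.1 kcal/mol and four in five fall between +16.1 kcal/mol and +19.7 kcal/mol; a step of an unknown class can go by this: add 18.1 kcal/mol to its electronic reaction energy, give or take 2.0 kcal/mol. The margin is too narrow for some kinds of joining, though, whose correction is only about 15 kcal/mol. Counting this class alone, 289 steps give a median correction of +15.2 kcal/mol, four in five between +14.0 kcal/mol and +16.5 kcal/mol; this step's own correction lies inside that range. On a further step of the class the estimate of the reaction energy in free energy is its electronic reaction energy plus 15.2 kcal/mol, give or take 1.3 kcal/mol, as far as that range reaches from the median; it is the correction's spread that the margin measures: how accurate the reaction energy is at this level is another matter. The coarser rule, worked on this step, gives -7.2 kcal/mol where the calculation has -10.3 kcal/mol: 3.1 kcal/mol apart, outside the coarser rule's margin of 2.0 kcal/mol. Worked with the class's median, -25.3 kcal/mol plus 15.2 kcal/mol comes to -10.1 kcal/mol, 0.2 kcal/mol from the computed -10.3 kcal/mol, inside the class's margin of 1.3 kcal/mol; the nearer estimate is the class's.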